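`COC(=O)C[c:9]1[n:11][n:2][cH:8][n:10][n:5]1.C[C:4]#[CH:3]>>COC(=O)C[C@@:9]12[N:11]=[N:2][C@@H:8]([N:10]=[N:5]1)[C:4](C)=[CH:3]2`

`COC(=O)C[c:9]1[n:11][n:2][cH:8][n:10][n:5]1.[CH:3]#[CH:4]>>COC(=O)C[C@@:9]12[N:11]=[N:2][C@@H:8]([N:10]=[N:5]1)[CH:4]=[CH:3]2`

The pair shown is made of two reactions of a single class: each time, from left to right as drawn, a Diels-Alder reaction of an azine with an alkyne.

The single change: the methyl member has a methyl group on C4 where the hydrogen member has a hydrogen atom. Left-hand side, each member: a six-membered ring of C9, N11, N2, C8, N10 and N5, with a methylene on C9 that bears the ester group and a hydrogen on C8, plus an alkyne with its triple bond between C3 and C4. That alkyne is propyne in the methyl member and ethyne in the hydrogen member. Right-hand side: one molecule, a bicycle with C9 and C8 as bridgeheads and three two-atom bridges, N5-N10, N11-N2 and C3-C4. New on the right are two bonds, C9-C3 and C8-C4. No bond is gone. C3-C4 is triple on the left and double on the right. N5-N10 and N11-N2 are double bonds on the right; C9-N5, C9-N11, N10-C8 and N2-C8 are single bonds there. Where the group stands: on C4 on both sides, so directly on an atom whose bonds change, and on the right C4 is the carbon joined to C8.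

The four numbers rest on the structures optimised at B3LYP-D3(BJ)/def2-SVP; the reaction energies compared are electronic ones, for the gas phase; for both members the reaction energy is taken between the separate, relaxed molecules of the two sides, right-hand side less left-hand side; reaction energies are ranked with their signs, the more negative being the lower, and not ranked at 1.0 kcal/mol or less apart.

The methyl member's reaction energy at B3LYP-D3(BJ)/def2-SVP amounts to -40.6 kcal/mol, the hydrogen member's to -43.2 kcal/mol; the difference comes to 2.6 kcal/mol, and the lower value belongs to the hydrogen member.

For the reaction energy at ωB97M-V/def2-TZVP the calculation returns -39.8 kcal/mol for the methyl member and -41.5 kcal/mol for the hydrogen member: the hydrogen member is lower in reaction energy by 1.7 kcal/mol.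

Run the hydrogen member's reaction forwards and the methyl member's backwards, on paper: the energy of that exchange is the hydrogen member's reaction energy less the methyl member's.

The step from B3LYP-D3(BJ)/def2-SVP to ωB97M-V/def2-TZVP changes the reaction energy of the methyl member by +0.8 kcal/mol and that of the hydrogen member by +1.7 kcal/mol; the difference between the two changes by 0.9 kcal/mol, from -2.6 kcal/mol to -1.7 kcal/mol.

The count for this class covers 100 pairs built from 84 reactions: a reaction energy shifts by 1.0 kcal/mol in the median, a difference by 0.9 kcal/mol (sizes only); eight in ten differences change by 1.2 kcal/mol at most; a lower member can be named at B3LYP-D3(BJ)/def2-SVP in 82 pairs: at ωB97M-V/def2-TZVP the same member is lower in 71, the other in none, and the call is too close in 11; this pair is one of the pairs counted for the class.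

On a further pair from this class, the difference at B3LYP-D3(BJ)/def2-SVP serves as the estimate at ωB97M-V/def2-TZVP, to within 1.2 kcal/mol eight times out of ten; the lower member stays the lower in 71 of 82 pairs that can be ranked; one reaction energy alone shifts by 1.0 kcal/mol in the median, more than the 0.9 kcal/mol of a difference but short of double; what is measured is the change of level, not the error of either level.

For this pair the rule is off by 0.9 kcal/mol, a miss within the 1.2 kcal/mol that covers eight pairs in ten; the ranking is the same both times: the hydrogen member lies lower at B3LYP-D3(BJ)/def2-SVP and at ωB97M-V/def2-TZVP.

How often such an estimate holds was counted on some computed cases of the class; for further cases it may hold less often.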